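In `C#[C:1][CH2:3][NH:9][C:2](N)=O>>[NH:9]=[CH2:3].C#[C:1][C:2](N)=O`, C2-C1 has to form, and C3-C1 and N9-C2 have to break. The class of this step gathers steps that start from one molecule, drawn from two public data sets and recomputed alike, in each of which, as here, a carbon-carbon bond forms, a carbon-carbon bond breaks, a carbon-nitrogen bond breaks and a carbon-nitrogen single bond becomes a double bond. For the class it counts which bonds change and which of them share an atom, nothing else in the molecule; no member has more than 10 non-hydrogen atoms. The reactant `C#[C:1][CH2:3][NH:9][C:2](N)=O` is a urea with a propargyl group on one of its two nitrogens, an open chain of seven non-hydrogen atoms with no ring as drawn. C1 is the inner carbon of the terminal alkyne, and a single bond joins it to the methylene carbon C3. C3 is bonded to N9, a nitrogen that bears one hydrogen, and N9 is bonded to the carbonyl carbon C2. C2 also bears the carbonyl oxygen and an unsubstituted amino group. The reacting atoms run along the chain as C1, C3, N9, C2, so C1 and C2 stand three bonds apart in the reactant. One molecule goes in and two come out. C2-C1 forms, which gives `C#CC(N)=O`, an amide whose carbonyl carbon now bears the alkyne in the place of N9. C3-N9 rises to a double bond, which gives `[CH2:3]=[NH:9]`, the imine of formaldehyde, with two hydrogens on C3 and one on N9. At the saddle point the reacting atoms form a ring of four atoms. Both barriers are electronic energies in the gas phase, counted from the minimum at the reactant end of the path, on geometries from B3LYP-D3(BJ)/def2-SVP. This step's barrier is 93.0 kcal/mol at M06-2X/def2-TZVP and 91.5 kcal/mol at ωB97M-V/def2-TZVP: it moves by -1.5 kcal/mol. For that change the class's median is -0.3 kcal/mol over 162 steps computed alike; eight of ten lie between -1.4 kcal/mol and +1.0 kcal/mol; this step lies under the lower end of that span. A small median move, -0.3 kcal/mol: the allowance is what to mind; take the barrier at M06-2X/def2-TZVP of a next step computed alike and add the median of its class; the barrier at ωB97M-V/def2-TZVP should lie within 1.3 kcal/mol of that: of the steps counted, eight of ten or more bear that out. Taken as it is, this step's barrier at M06-2X/def2-TZVP misses the one at ωB97M-V/def2-TZVP by 1.5 kcal/mol; adding the median gives 92.7 kcal/mol and leaves 1.2 kcal/mol: within the allowance; the allowance is the longer of the span's two sides from the median, so a step beyond the end nearer the median can still lie within the allowance. This step is one of the 162 steps counted.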